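`CC(C)/[CH:2]=[S+:9]/[O-:5].COC(=O)OC[C:1]#[CH:4]>>COC(=O)OC[C:1]1=[CH:4][C@H:2](C(C)C)[S:9][O:5]1`

`CC(C)/[CH:2]=[S+:9]/[O-:5].CC(=O)OCC[C:1]#[CH:4]>>CC(=O)OCC[C:1]1=[CH:4][C@H:2](C(C)C)[S:9][O:5]1`

The two reactions shown share their class: either one, taken from left to right as drawn, is a 1,3-dipolar cycloaddition of a sulfine (a thiocarbonyl oxide) to an alkyne.

The one change between the two reactions is the group on the methylene carbon bonded to C1: a methoxycarbonyloxy group in the methoxycarbonyloxy member, an acetoxymethyl group in the acetoxymethyl member. On the left-hand side of each member stand two molecules. One is the sulfine, in which C2 bears an isopropyl group and is double-bonded to S9, and S9 carries O5. The other is a terminal alkyne, whose triple bond joins C4, bearing hydrogen, to C1, bearing the methylene carbon. On the right-hand side of each member stands one molecule with a ring of five atoms, running C1, C4, C2, S9, O5 and back to C1. In both members, C2-C4 and O5-C1 are new bonds, C2-S9 drops to a single bond, and C4-C1 drops to a double bond. The formal charges drawn on S9 and O5 are gone. The methylene carbon stands next to C1 on both sides, so the changed group lies one carbon removed from C1, outside the ring of the product.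

For both members the reaction energy is taken between the separate, relaxed molecules of the two sides, right-hand side less left-hand side; structures are not part of the comparison: reactants and products are those of B3LYP-D3(BJ)/def2-SVP, and so are the harmonic frequencies; two reaction energies within 1.0 kcal/mol of each other are too close to call; otherwise the more negative one is named as the lower; neither the level nor the medium changes: each number is a reaction energy at B3LYP-D3(BJ)/def2-SVP in the gas phase; in the free energies the temperature is 298.15 K and each molecule is an ideal gas at 1 atm; a product that is one molecule has less free motion than the two reactants had, and only the free energy counts that loss of entropy.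

The methoxycarbonyloxy member has a reaction energy of -70.5 kcal/mol in electronic energy, the acetoxymethyl member one of -69.9 kcal/mol; neither is named as the lower, since 0.6 kcal/mol is too close to call.

The methoxycarbonyloxy member's reaction energy in free energy amounts to -51.8 kcal/mol, the acetoxymethyl member's to -50.7 kcal/mol, so that the methoxycarbonyloxy member lies 1.1 kcal/mol lower.

The difference, the acetoxymethyl member's reaction energy less the methoxycarbonyloxy member's, is itself a reaction energy: that of a formal exchange, the acetoxymethyl member's reaction run forwards and the methoxycarbonyloxy member's run backwards.

The step from electronic energy to free energy changes the reaction energy of the methoxycarbonyloxy member by +18.7 kcal/mol and that of the acetoxymethyl member by +19.2 kcal/mol; the difference was +0.6 kcal/mol and becomes +1.1 kcal/mol: a change of 0.5 kcal/mol.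

For 566 pairs from 461 reactions of the class, one reaction energy shifts by 17.2 kcal/mol and a pair's difference by 0.6 kcal/mol (median sizes); in eight pairs out of ten the difference changes by 1.0 kcal/mol at most; of 435 pairs with a lower member in electronic energy, that member is still the lower in free energy in 403, the other one in none, and the call is too close in 32; this pair was itself counted.

If the pair is a new one of this class, estimate the difference in free energy by the one in electronic energy; eight times out of ten the two lie within 1.0 kcal/mol; of the 435 ranked pairs the ranking survives in 403; the 0.6 kcal/mol of a difference compares with 17.2 kcal/mol for a reaction energy on its own: at least double; the counts compare one setting with the other and give no verdict on the harmonic treatment.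

For this pair the rule is off by 0.5 kcal/mol, a miss within the 1.0 kcal/mol that covers eight pairs in ten; and a ranking is possible in free energy (the methoxycarbonyloxy member lower) but not in electronic energy.

How often such an estimate holds was counted on some computed cases of the class; for further cases it may hold less often.

Oxidised sulfur needs a larger basis than def2-SVP. On the same geometries the more reliable ωB97M-V/def2-TZVP gives electronic reaction energies of -56.9 kcal/mol for the methoxycarbonyloxy member and -55.2 kcal/mol for the acetoxymethyl member. By those values the methoxycarbonyloxy member has the lower reaction energy.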